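I look at the drawing before anything else: `C[CH:7](OC(O)[C:8](O)=[O:3])[OH:4]>>C[C:7](OC(O)[CH:8](O)[OH:3])=[O:4]`. C7 carries a methyl group, the hydrogen H7, the hydroxyl oxygen O4 with its proton H4, and an ether oxygen that bridges to the next carbon. That next carbon bears a hydroxyl group and is bonded to C8. C8 is the carbon of a carboxylic acid group, with O3 as its doubly bonded oxygen.

Now the bookkeeping. C7-H7 breaks. C8-H7 forms. O4-H4 breaks. O3-H4 forms. C7-O4 rises to a double bond. C8-O3 drops to a single bond. I count the ring of reacting atoms: C7, H7, C8, O3, H4, O4. Six atoms, two of them hydrogens. The product `CC(=O)OC(O)C(O)O` is one molecule, like the reactant `CC(O)OC(O)C(=O)O`.

What would one expect from the drawing alone? The forecaster pictured H7 as a hydride handed from carbon to carbon and H4 as a proton handed from oxygen to oxygen. The forecaster reasoned that the hydride should sit roughly equidistant between its two carbons at the saddle point, with C7-H7 clearly stretched. It reasoned that O3 would become strongly basic only as the hydride arrives, so the proton should still sit close to O4. The forecaster concluded that the carbon-hydrogen bond would have made the greater share of its change. On the barrier, the forecaster argued that a hydride exchange between two distant carbons should be demanding. It thought that an acid carbonyl would be a poor acceptor, since its second oxygen already donates into it. The forecaster held that the methyl group on C7 might help somewhat by stabilising positive character there.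

I turn to the saddle point. The calculation gives 1.30 Å for C8-H7 and 1.34 Å for O3-H4 and 1.53 Å for C7-H7 and 1.12 Å for O4-H4 at the transition state. On the breaking carbon-hydrogen bond, the forecast of 1.36 Å for C7-H7 came out 0.17 Å too short. On the breaking oxygen-hydrogen bond, the forecast of 1.15 Å for O4-H4 came out 0.03 Å too long, which counts as a hit.

Lengths of different bond types are awkward to set side by side. I want bond orders, and I fix the meaning: by bond order is meant the Wiberg bond order in the IAO basis, by charge the IAO charge, at B3LYP-D3(BJ)/def2-SVP on the data set's geometries. For the hydride pair the calculation gives a C7-H7 bond order of 0.33 at the transition state and a C8-H7 bond order of 0.55. For the proton pair it gives an O4-H4 bond order of 0.53 and an O3-H4 bond order of 0.33. How far has each come? On the hydride: C7-H7 has made 65% of its change in bond order, and C8-H7 has made 60% of its change in bond order. On the proton: O4-H4 has made 37% of its change in bond order, and O3-H4 has made 37% of its change in bond order. On which breaking bond is further along: the blind forecast that C7-H7 would be further along than O4-H4 at the transition state holds: at the transition state, O4-H4 is less advanced than C7-H7. The two carbon-oxygen bonds of the ring come next, and the calculation gives a C7-O4 bond order of 1.30 at the transition state and a C8-O3 bond order of 1.30.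

Is H7 really hydride-like at the saddle point? The calculation gives a charge of 0.03 e on H7 and a charge of 0.33 e on H4. The carbons at either side of H7 show a charge of 0.46 e on C7 and a charge of 0.37 e on C8.

Which side does the saddle point look like? On average the four forming and breaking bonds stand at 50% of their change in bond order, and this is a central transition state.

Now the energies. One convention for all of them: energies are given in electronic energy at B3LYP-D3/TZVP in the gas phase, unless something else is named, and a barrier is counted from the reactant as the data set optimised it on its own. The energies are the RGD1 data set's own, at B3LYP-D3/TZVP; the set assigned the saddle point to this reaction with a trained classifier and reports no path followed from it at a DFT level; bond orders and charges are ours, at B3LYP-D3(BJ)/def2-SVP on the data set's geometries. The climb comes out of the calculation as a barrier of 45.6 kcal/mol in electronic energy at B3LYP-D3/TZVP in the gas phase (above the reactant as the data set optimised it on its own). On that height, the blind forecast of 38.0 kcal/mol for the barrier in electronic energy at B3LYP-D3/TZVP in the gas phase (above the reactant as the data set optimised it on its own) came out 7.6 kcal/mol too low. How do the two sides compare? The calculation gives a reaction energy of -4.9 kcal/mol in electronic energy at B3LYP-D3/TZVP in the gas phase (between the molecules of the two sides, each as the data set optimised it on its own). For the way back, the calculation gives a reverse barrier of 50.5 kcal/mol in electronic energy at B3LYP-D3/TZVP in the gas phase (above the product as the data set optimised it on its own).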